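`C[C:10]1=[CH:2][CH2:4][S:6](=O)(=O)[CH2:7][CH:1]=[C:5]1C1OCCO1`

The bonds that have to break are C4-S6 and C7-S6, both at S6, in the reaction `C[C:10]1=[CH:2][CH2:4][S:6](=O)(=O)[CH2:7][CH:1]=[C:5]1C1OCCO1>>C/[C:10]([CH:2]=[CH2:4])=[C:5](\C1OCCO1)[CH:1]=[CH2:7].O=[S:6]=O`, and the drawing marks no new bond between atoms that were apart. The ring of the reactant has seven atoms, C10, C2, C4, S6, C7, C1 and C5, and S6 carries two oxygen atoms. C10 bears a methyl group, and C5 bears a five-membered ring with two oxygen atoms. The ring opens at S6, which leaves as sulfur dioxide, and the carbon chain through C4, C2, C10, C5, C1 and C7 stays in one piece. Along that chain, C4-C2 rises to a double bond, C1-C7 rises to a double bond and C10-C5 rises to a double bond. C2-C10 drops to a single bond and C5-C1 drops to a single bond.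

As drawn, from left to right, this step is a cheletropic loss of sulfur dioxide from a 2,7-dihydrothiepine 1,1-dioxide to a hexa-1,3,5-triene whose middle double bond is cis along the chain. In the triene that forms, the chain runs cis through the middle double bond, so the two other groups on that bond, one of them a methyl group, stand cis to each other; whether the bond is labelled E or Z depends only on the priority ranks of its groups.

The saddle point and the minima on both sides were optimised at B3LYP-D3(BJ)/def2-SVP, and every other level named below is a single point on those structures. How high is the barrier of this step at each level? What reaction energy goes with each level? And how far does each barrier stand from the one at the level of the geometry?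

The setting, unless another is named: electronic energy, B3LYP-D3(BJ)/def2-SVP, the gas phase; a barrier is measured from the reactant at its lowest located minimum. For the opening of the ring at S6, the calculation gives a barrier above the reactant at its lowest located minimum, in electronic energy at B3LYP-D3(BJ)/def2-SVP in the gas phase that comes to 23.9 kcal/mol. The two sides of the reaction are separated by a reaction energy of 20.0 kcal/mol between the separate, relaxed molecules of the two sides, in electronic energy at B3LYP-D3(BJ)/def2-SVP in the gas phase.

A single point that changes the basis set alone gives the step a barrier above the reactant at its lowest located minimum, in electronic energy at B3LYP-D3(BJ)/6-31G(d)//B3LYP-D3(BJ)/def2-SVP in the gas phase that comes to 26.1 kcal/mol. For the two sides it yields a reaction energy of 22.7 kcal/mol between the separate, relaxed molecules of the two sides, in electronic energy at B3LYP-D3(BJ)/6-31G(d)//B3LYP-D3(BJ)/def2-SVP in the gas phase. From B3LYP-D3(BJ)/def2-SVP to B3LYP-D3(BJ)/6-31G(d)//B3LYP-D3(BJ)/def2-SVP the barrier, counted from the reactant at its lowest located minimum, rises by 2.2 kcal/mol; both barriers are in electronic energy in the gas phase.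

A single point that keeps the basis set of the geometry's level and changes the functional assigns the step a barrier above the reactant at its lowest located minimum, in electronic energy at PBE0-D3(BJ)/def2-SVP//B3LYP-D3(BJ)/def2-SVP in the gas phase that comes to 32.9 kcal/mol. Between the two sides stands a reaction energy of 31.0 kcal/mol between the separate, relaxed molecules of the two sides, in electronic energy at PBE0-D3(BJ)/def2-SVP//B3LYP-D3(BJ)/def2-SVP in the gas phase. From B3LYP-D3(BJ)/def2-SVP to PBE0-D3(BJ)/def2-SVP//B3LYP-D3(BJ)/def2-SVP the barrier, counted from the reactant at its lowest located minimum, rises by 9.0 kcal/mol; both barriers are in electronic energy in the gas phase.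

Three levels remain, which share one functional and differ in basis set, and the opening entry of this series is a barrier above the reactant at its lowest located minimum, in electronic energy at ωB97X-D/def2-SVP//B3LYP-D3(BJ)/def2-SVP in the gas phase that comes to 34.8 kcal/mol. With it goes a reaction energy of 23.7 kcal/mol between the separate, relaxed molecules of the two sides, in electronic energy at ωB97X-D/def2-SVP//B3LYP-D3(BJ)/def2-SVP in the gas phase. From B3LYP-D3(BJ)/def2-SVP to ωB97X-D/def2-SVP//B3LYP-D3(BJ)/def2-SVP the barrier, counted from the reactant at its lowest located minimum, rises by 10.9 kcal/mol; both barriers are in electronic energy in the gas phase.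

The second of the three gives the step a barrier above the reactant at its lowest located minimum, in electronic energy at ωB97X-D/6-311+G(d,p)//B3LYP-D3(BJ)/def2-SVP in the gas phase that comes to 35.4 kcal/mol. Its two sides are separated by a reaction energy of 22.9 kcal/mol between the separate, relaxed molecules of the two sides, in electronic energy at ωB97X-D/6-311+G(d,p)//B3LYP-D3(BJ)/def2-SVP in the gas phase. From B3LYP-D3(BJ)/def2-SVP to ωB97X-D/6-311+G(d,p)//B3LYP-D3(BJ)/def2-SVP the barrier, counted from the reactant at its lowest located minimum, rises by 11.5 kcal/mol; both barriers are in electronic energy in the gas phase.

The third of the three assigns the step a barrier above the reactant at its lowest located minimum, in electronic energy at ωB97X-D/def2-TZVP//B3LYP-D3(BJ)/def2-SVP in the gas phase that comes to 40.1 kcal/mol. Beside it stands a reaction energy of 26.9 kcal/mol between the separate, relaxed molecules of the two sides, in electronic energy at ωB97X-D/def2-TZVP//B3LYP-D3(BJ)/def2-SVP in the gas phase. From B3LYP-D3(BJ)/def2-SVP to ωB97X-D/def2-TZVP//B3LYP-D3(BJ)/def2-SVP the barrier, counted from the reactant at its lowest located minimum, rises by 16.2 kcal/mol; both barriers are in electronic energy in the gas phase.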